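How does `[O-][N+]#CCl` add to `C=C(F)C(=O)OC`, and which atom ends up bonded to which?

Good question; let us begin with the drawings. In `Cl[C:4]#[N+:2][O-:5]` a chlorine sits on C4, C4 is joined to N2 by a triple bond, and N2 carries O5. O5 has the formal negative charge and N2 the formal positive one. In `COC(=O)[C:1](F)=[CH2:8]` C1 and C8 share the double bond. C1 carries a fluorine and the ester group, and C8 is a bare methylene end with two hydrogens. That gives us two ends on each molecule: C4 and O5 on one, C1 and C8 on the other. Each end of the one has to bond to an end of the other, and there are exactly two ways to pair them.

Here is the fork. The path called substituted carbon at oxygen is `Cl[C:4]#[N+:2][O-:5].COC(=O)[C:1](F)=[CH2:8]>>COC(=O)[C@@:1]1(F)[O:5][N:2]=[C:4](Cl)[CH2:8]1`: C4-C8 forms, O5-C1 forms, and O5 lands on the carbon bearing the fluorine and the ester, which gives `COC(=O)[C@:1]1(F)[CH2:8][C:4](Cl)=[N:2][O:5]1`. On the other path, substituted carbon at carbon, C4-C1 forms and O5-C8 forms. There C4 with its chlorine lands on that same carbon, which gives `COC(=O)[C@@:1]1(F)[CH2:8][O:5][N:2]=[C:4]1Cl`. On either path C1-C8 drops to a single bond, and C4-N2 drops from a triple to a double bond. The reacting atoms form a ring of five atoms at each transition state, and in both transition states the ester carbonyl group is s-cis to the reacting C1-C8 double bond.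

Before any number, what would one expect from these structures? The forecaster reasoned that the ester would put the largest acceptor coefficient of the alkene on the methylene end C8. The forecaster mistakenly expected the largest donor coefficient of the other molecule on C4, whereas in a nitrile oxide the largest is on the oxygen, O5. From that premise it argued that the best overlap would join C4 to C8. It also thought that the small O5 would suit the substituted carbon C1 better than the chlorinated C4 would. The forecaster expected that the path with the substituted carbon at oxygen would have the lower barrier, and it guessed a figure for the gap between the two.

We turn to the calculation, where unless something else is named, an energy here is an electronic energy at ωB97M-V/def2-TZVP on geometries from B3LYP-D3(BJ)/def2-SVP in the gas phase, and a barrier is counted from the separated molecules. The blind forecast that the substituted carbon at oxygen path would have the lower barrier holds: the barrier in electronic energy above the separated molecules at ωB97M-V/def2-TZVP//B3LYP-D3(BJ)/def2-SVP in the gas phase on the substituted carbon at carbon path, 10.8 kcal/mol, is higher than that on the substituted carbon at oxygen path, 7.6 kcal/mol. As for the size of the gap, the blind forecast of 2.5 kcal/mol for the gap by which the substituted carbon at oxygen path would lie below the other, both barriers taken in electronic energy above the separated molecules at ωB97M-V/def2-TZVP//B3LYP-D3(BJ)/def2-SVP in the gas phase, came out 0.7 kcal/mol too small, which counts as a hit.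

Now let us walk along each path to its saddle point. On the path that joins C4 to C8, the optimised structure has 2.24 Å for C4-C8 and 2.51 Å for O5-C1 at the transition state of the substituted carbon at oxygen path. We read progress from bond orders: the bond orders are of Wiberg's kind, in the IAO basis, at B3LYP-D3(BJ)/def2-SVP. C4-C8 stands at 26% of its change in bond order at the transition state of the substituted carbon at oxygen path, and O5-C1 stands at 14% of its change in bond order.

On the path that joins C4 to C1, the optimised structure has 2.27 Å for C4-C1 and 2.23 Å for O5-C8 at the transition state of the substituted carbon at carbon path. C4-C1 stands at 25% of its change in bond order, and O5-C8 stands at 27% of its change in bond order. O5-C8 and C4-C1 are about equally far along at the transition state of the substituted carbon at carbon path. One question remains for both saddle points, where they lie along the path: the transition state is early in both paths.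

Now we set the two paths side by side. Computed from the common zero, the barrier in electronic energy above the separated molecules at ωB97M-V/def2-TZVP//B3LYP-D3(BJ)/def2-SVP in the gas phase of the substituted carbon at carbon path lies 3.2 kcal/mol above that of the substituted carbon at oxygen path. The substituted carbon at oxygen path is favoured over the substituted carbon at carbon path, of the paths computed. A second pair of barriers stands beside these: the barrier in electronic energy above the separated molecules at B3LYP-D3(BJ)/def2-SVP in the gas phase on the substituted carbon at oxygen path, 2.4 kcal/mol, is lower than that on the substituted carbon at carbon path, 6.0 kcal/mol. For the products themselves, the reaction energy in electronic energy between the separate, relaxed molecules of the two sides at ωB97M-V/def2-TZVP//B3LYP-D3(BJ)/def2-SVP in the gas phase on the substituted carbon at carbon path, -55.2 kcal/mol, is higher than that on the substituted carbon at oxygen path, -65.0 kcal/mol.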